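Look at the two reactions as drawn, class: `CC(=O)/[CH:5]=[N+:4](\C)[CH2-:9].C/[CH:1]=[CH:8]/C>>CC(=O)[C@@H:5]1[N:4](C)[CH2:9][C@H:8](C)[C@H:1]1C` and `C/[N+:4]([CH2-:9])=[CH:5]\[C:2](C)=O.C/[CH:1]=[CH:8]/C(F)(F)F>>C[N:4]1[CH2:9][C@@H:8](C(F)(F)F)[C@H:1](C)[C@H:5]1[C:2](C)=O`. Which groups sit on the reacting atoms? On the dipole, C5 carries an acetyl group, N4 carries a methyl group, and C9 is a methylene end. On the alkene, C1 carries a methyl group in both reactions. C8 is where you find the one change: a methyl group in the methyl member, a trifluoromethyl group in the trifluoromethyl member. Everything else in the two drawings is alike. Two bonds form, C5-C1 and C9-C8, and C1-C8 and N4-C5 each drop to a single bond. The group that varies stands directly on an atom that gains a new bond, and that bond runs to C9.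

What would you expect from the structures alone? The forecaster pictured C9 as an electron-rich end of the dipole. It reasoned that the reaction should depend on how low the alkene's empty orbital lies. The forecaster judged the plain dialkyl alkene to offer no stabilization to charge transfer. A trifluoromethyl group on C8 should lower that orbital, and the forecaster took it to make C8 electrophilic, probably mistakenly, since such a group usually makes the far carbon, C1, the electrophilic end; on the forecaster's premise, the forming C9-C8 bond should then come more easily. The forecaster concluded that the trifluoromethyl member would have the lower barrier, and it guessed a size for the gap.

What follows is electronic energy at ωB97M-V/def2-TZVP on geometries from B3LYP-D3(BJ)/def2-SVP in the gas phase, with each barrier counted from the separated molecules, wherever nothing else is named. The blind forecast that the trifluoromethyl member would have the lower barrier holds: the barrier in electronic energy above the separated molecules at ωB97M-V/def2-TZVP//B3LYP-D3(BJ)/def2-SVP in the gas phase for the methyl member, 6.7 kcal/mol, is higher than that for the trifluoromethyl member, 2.0 kcal/mol. As for the size, the blind forecast of 4.0 kcal/mol for the gap by which the trifluoromethyl member would lie below the other, both barriers taken in electronic energy above the separated molecules at ωB97M-V/def2-TZVP//B3LYP-D3(BJ)/def2-SVP in the gas phase, came out 0.7 kcal/mol too small, which counts as a hit. Set side by side in the calculation, the barrier in electronic energy above the separated molecules at ωB97M-V/def2-TZVP//B3LYP-D3(BJ)/def2-SVP in the gas phase of the trifluoromethyl member lies 4.7 kcal/mol below that of the methyl member.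

Now turn to the transition state of each member. Which bond do you ask about? C8 carries the change, and its new partner is C9. Take C9-C8: C9-C8 at the transition state of the trifluoromethyl member, 2.29 Å, is longer than that bond at the transition state of the methyl member, 2.21 Å. Then go to the other end of the alkene, where C1 meets C5: C5-C1 at the transition state of the trifluoromethyl member, 2.45 Å, is shorter than that bond at the transition state of the methyl member, 2.51 Å. Within each member, compare the two forming bonds. C5-C1 at the transition state of the methyl member, 2.51 Å, is longer than C9-C8, 2.21 Å. C9-C8 at the transition state of the trifluoromethyl member, 2.29 Å, is shorter than C5-C1, 2.45 Å.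

One convention for what comes next: the bond orders are of Wiberg's kind, in the IAO basis, at B3LYP-D3(BJ)/def2-SVP. How far have the forming bonds come? The mean share of their change in bond order that the two forming bonds have made at the transition state of the methyl member, 30%, and that at the transition state of the trifluoromethyl member, 30%, are about the same. And between the two bonds of the trifluoromethyl member? C9-C8 and C5-C1 are about equally far along at the transition state of the trifluoromethyl member. Where do the two transition states stand on the path? The transition state is early in both members. How evenly do the bonds change? In the computed structures, the synchronicity at the transition state of the methyl member, 0.79, is smaller than that at the transition state of the trifluoromethyl member, 0.92.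

Where does each reaction end? Going by the calculation, the reaction energy in electronic energy between the separate, relaxed molecules of the two sides at ωB97M-V/def2-TZVP//B3LYP-D3(BJ)/def2-SVP in the gas phase for the trifluoromethyl member, -63.5 kcal/mol, is lower than that for the methyl member, -60.7 kcal/mol. Go back to the barriers for a moment: the barrier in electronic energy above the separated molecules at B3LYP-D3(BJ)/def2-SVP in the gas phase for the trifluoromethyl member, -2.6 kcal/mol, is lower than that for the methyl member, 2.7 kcal/mol.

How does the C9-C8 distance at the transition state go with the barrier?

In this pair the lower barrier in electronic energy above the separated molecules at ωB97M-V/def2-TZVP//B3LYP-D3(BJ)/def2-SVP in the gas phase goes with the longer C9-C8 distance at the transition state.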